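`Fc1ccc([N:7]=[N+:3]=[N-:2])cc1.CC[C:1]#[CH:9]>>CC[c:1]1[n:2][n:3][n:7](-c2ccc(F)cc2)[cH:9]1`

`Fc1ccc([N:7]=[N+:3]=[N-:2])cc1.OC[C:1]#[CH:9]>>OC[c:1]1[n:2][n:3][n:7](-c2ccc(F)cc2)[cH:9]1`

The two reactions drawn here belong to one class: read from left to right, each is a 1,3-dipolar cycloaddition of an azide to an alkyne.

The single change between the two structures lies on the alkyne: the ethyl member carries an ethyl group on C1, and the hydroxymethyl member carries at that atom a hydroxymethyl group, a methylene with a hydroxyl group on it. The changed group stands directly on an atom that receives a new bond. All else is common to the two. The azide is a phenyl ring with fluorine at the position opposite the azide group, whose three nitrogens run in a chain from N7, bonded to the ring, through the central N3 to the terminal N2. Each alkyne is terminal: C9 bears hydrogen, and C1 bears the varied group. Two bonds form in both reactions, N7-C9 and N2-C1. No bond breaks as drawn: N2, N3 and N7 stay linked in sequence, and C1 stays bonded to C9. Each product is a triazole, a ring of five atoms with N7, N3, N2, C1 and C9 in that order around it. N7 carries the fluorophenyl ring, C9 keeps its hydrogen, and C1 keeps the ethyl group in the ethyl member and the hydroxymethyl group in the hydroxymethyl member.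

The numbers compared are electronic energies in the gas phase; the zero of both barriers is the separated molecules; the geometries come from B3LYP-D3(BJ)/def2-SVP for both levels; no lower barrier is named where the two lie within 1.0 kcal/mol.

The ethyl member's barrier stands at 14.5 kcal/mol and the hydroxymethyl member's at 12.0 kcal/mol at B3LYP-D3(BJ)/def2-SVP; between the two lies a gap of 2.5 kcal/mol, the hydroxymethyl member being the lower.

At ωB97M-V/def2-TZVP the calculation gives 20.3 kcal/mol for the ethyl member and 18.6 kcal/mol for the hydroxymethyl member: the hydroxymethyl member has the lower barrier, by 1.7 kcal/mol.

The change from B3LYP-D3(BJ)/def2-SVP to ωB97M-V/def2-TZVP moves the ethyl member's barrier by +5.8 kcal/mol and the hydroxymethyl member's by +6.6 kcal/mol; the hydroxymethyl member's barrier less the ethyl member's makes a gap of -2.5 kcal/mol before the change and of -1.7 kcal/mol after, a move of 0.8 kcal/mol.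

Over 420 counted pairs, made of 327 reactions of this class, the sizes of the moves have these medians: 6.0 kcal/mol for a barrier, 0.4 kcal/mol for a gap; for eight of ten gaps the move is 0.7 kcal/mol or less; counted over the 226 pairs whose gap is called at B3LYP-D3(BJ)/def2-SVP: the same order at ωB97M-V/def2-TZVP in 192, the other order in 1, too close to call in 33; this pair is one of those counted.

When a further pair of the class is taken up, the estimate of the gap at ωB97M-V/def2-TZVP is the gap at B3LYP-D3(BJ)/def2-SVP, to within 0.7 kcal/mol in eight cases of ten; a barrier by itself moves by 6.0 kcal/mol in the median, at least twice as far as a gap (0.4 kcal/mol); these numbers leave aside how near either level comes to the truth.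

For this pair the gap's move is 0.8 kcal/mol: beyond the 0.7 kcal/mol that covers eight cases of ten; the order of the two holds, with the hydroxymethyl member the lower at B3LYP-D3(BJ)/def2-SVP as at ωB97M-V/def2-TZVP.

How often such an estimate holds was counted on some computed cases of the class; for further cases it may hold less often.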